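I start from the drawing: `C=C/[CH:4]=[N+:6](/C)[O-:9].C/[N:3]=[CH:2]/CC(F)F>>C=C[C@@H:4]1[N:6](C)[O:9][N:3](C)[C@H:2]1CC(F)F`. I read the reacting atoms one at a time. C4 carries one hydrogen and a vinyl group. N6 next to it carries a methyl group and O9, with a formal plus charge on N6 and a formal minus charge on O9. In the other partner, N3 carries a methyl group. C2 carries one hydrogen and a methylene joined to a carbon with two fluorines.

Now the bonds. C4-C2 forms. O9-N3 forms. C4-N6 drops to a single bond, and C2-N3 drops to a single bond. The product has a five-membered ring of C4, N6, O9, N3 and C2, and N6 and O9 have lost their formal charges. As drawn, from left to right, this step is a 1,3-dipolar cycloaddition of a nitrone to an imine. This way round is one of two ways in which these two partners could add; calculation alone does not settle which way such partners take in an experiment.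

I fix the ground next. The saddle point I have is the exo one, optimised at B3LYP-D3(BJ)/def2-SVP along with the minima on both sides. Every other level is a single point on those geometries. That leaves me two open questions. How high is the barrier at each level? How far apart do the levels put the two ends of the path?

Unless something else is named, barriers are counted from the separated molecules and given in electronic energy, in the gas phase, at B3LYP-D3(BJ)/def2-SVP. I begin at the geometry's own level, with a 21.8 kcal/mol barrier in electronic energy above the separated molecules at B3LYP-D3(BJ)/def2-SVP in the gas phase. The next level on my list brings a 29.1 kcal/mol barrier in electronic energy above the separated molecules at M06-2X/def2-TZVP//B3LYP-D3(BJ)/def2-SVP in the gas phase. The third brings a 25.6 kcal/mol barrier in electronic energy above the separated molecules at ωB97X-D/6-311+G(d,p)//B3LYP-D3(BJ)/def2-SVP in the gas phase.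

Now the two ends of the path, product side against reactant side. I write down a reaction energy of 8.0 kcal/mol in electronic energy between the separate, relaxed molecules of the two sides at B3LYP-D3(BJ)/def2-SVP in the gas phase. Beside it goes a reaction energy of 6.3 kcal/mol in electronic energy between the separate, relaxed molecules of the two sides at M06-2X/def2-TZVP//B3LYP-D3(BJ)/def2-SVP in the gas phase. The third entry is a reaction energy of 6.4 kcal/mol in electronic energy between the separate, relaxed molecules of the two sides at ωB97X-D/6-311+G(d,p)//B3LYP-D3(BJ)/def2-SVP in the gas phase.

I go back to the barriers and measure each single-point level against the geometry's own, in the same order. From B3LYP-D3(BJ)/def2-SVP to M06-2X/def2-TZVP//B3LYP-D3(BJ)/def2-SVP the barrier, counted from the separated molecules, rises by 7.3 kcal/mol; both barriers are in electronic energy in the gas phase. That leaves one level to place. From B3LYP-D3(BJ)/def2-SVP to ωB97X-D/6-311+G(d,p)//B3LYP-D3(BJ)/def2-SVP the barrier, counted from the separated molecules, rises by 3.8 kcal/mol; both barriers are in electronic energy in the gas phase.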